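In `Fc1cc(F)cc([C:1]#[N+:2][CH2-:7])c1.Fc1cc(F)cc([C:3]#[N:6])c1>>Fc1cc(F)cc([C:1]2=[N:2][CH2:7][N:6]=[C:3]2c2cc(F)cc(F)c2)c1`, each of the two carbons C1 and C3 bears a phenyl ring with two fluorine atoms, each meta to the ring's point of attachment, and a nitrogen stands next to each of them. The step drawn here, read from left to right, is a 1,3-dipolar cycloaddition of a nitrile ylide to a cyano group.

The ylide, `Fc1cc(F)cc([C:1]#[N+:2][CH2-:7])c1`, has C1 triple-bonded to N2, which carries a formal positive charge. N2 is singly bonded to C7, a methylene carbon with two hydrogens and a formal negative charge. The other reactant, `Fc1cc(F)cc([C:3]#[N:6])c1`, has C3 triple-bonded to N6, a terminal nitrogen with no further substituent.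

Two bonds form between the molecules: C1-C3, which joins the two carbons that bear the phenyl rings, and C7-N6, which joins the methylene end of the ylide to the nitrogen of the cyano group. The C3-N6 triple bond is drawn as a double bond on the product side. The carbon-nitrogen triple bond of the ylide likewise appears there as a double bond, and the formal charges on N2 and C7 are gone. Every atom of the two reactants is found in one molecule, `Fc1cc(F)cc([C:1]2=[N:2][CH2:7][N:6]=[C:3]2c2cc(F)cc(F)c2)c1`, which holds a five-membered ring of three carbon atoms and two nitrogen atoms. The two fluorinated phenyl rings stand on neighbouring ring carbons, C1 and C3, while C7 remains a methylene carbon, now lying between N2 and N6.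

The two levels differ in how the energy is computed, not in the structures: the geometries are those of B3LYP-D3(BJ)/def2-SVP; electronic energies in the gas phase are used throughout; by reaction energy is meant the difference between the separate, relaxed molecules of the two sides. From M06-2X/def2-TZVP to ωB97M-V/def2-TZVP this step's reaction energy goes from -61.4 kcal/mol to -65.8 kcal/mol; the shift is -4.4 kcal/mol. Among the 54 steps counted for this class, the shift has a median of -4.0 kcal/mol, eight of ten from -4.6 kcal/mol to -3.4 kcal/mol; this step, not one of those counted, lies inside that span. On a further step of the class, the class's rule gives that step's reaction energy at ωB97M-V/def2-TZVP as the one at M06-2X/def2-TZVP less 4.0 kcal/mol, with a margin of 0.6 kcal/mol, as far as that span reaches from the median; the margin tells how well the one level can stand in for the other in this class, not how accurate either is. For this step the rule yields -61.4 kcal/mol less 4.0 kcal/mol, that is -65.4 kcal/mol; the calculation at ωB97M-V/def2-TZVP has -65.8 kcal/mol; the difference, 0.4 kcal/mol, is inside the margin; taken over unchanged, the value at M06-2X/def2-TZVP would lie 4.4 kcal/mol from the one at ωB97M-V/def2-TZVP.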